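You have two molecules on the board, `CCC[C:3]1=[CH:6][C:4](=[O:1])[C:2](=[O:5])[O:9]1` and `[O:1]=[C:4]1[CH:6]=[C:3](C(F)F)[O:9][C:2]1=[O:5]`, and you can start by simply reading them. Each is a five-membered ring with two carbonyl groups side by side. Which atoms carry them? C2 bears O5 and C4 bears O1, while O9 joins C2 to C3 in the ring. What differs between the two? Only the group on C3: propyl in one member, difluoromethyl in the other.

Now read the reaction. Two bonds break, O9-C2 and C2-C4, and C2 departs with O5 as carbon monoxide. What remains is the open chain `CCC[C:3](=[O:9])[CH:6]=[C:4]=[O:1]` or `[O:1]=[C:4]=[CH:6][C:3](=[O:9])C(F)F`. Where does the changed group sit relative to all this? It stands on C3, an atom on neither breaking bond, yet O9-C3 rises to a double bond and C6-C3 drops to a single bond, while further off C6-C4 rises to a double bond and C2-O5 to a triple bond.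

What should that do to the barrier? The forecaster pictured electrons flowing from O9 toward C3. It reasoned that the O9-C3 fragment would carry partial positive character. It expected a propyl group to sit comfortably beside that carbon. It thought a difluoromethyl group would destabilise that developing charge, and it judged the effect to be purely inductive. It expected the propyl member to have the lower barrier, and it put a figure on the gap.

What follows is electronic energy at ωB97M-V/def2-TZVP on geometries from B3LYP-D3(BJ)/def2-SVP in the gas phase wherever nothing else is named, with each barrier counted from the reactant at its lowest located minimum. On the direction of the effect, the blind forecast that the propyl member would have the lower barrier does not hold: the barrier in electronic energy above the reactant at its lowest located minimum at ωB97M-V/def2-TZVP//B3LYP-D3(BJ)/def2-SVP in the gas phase for the difluoromethyl member, 24.6 kcal/mol, is lower than that for the propyl member, 28.2 kcal/mol. The blind forecast of 2.0 kcal/mol for the gap by which the propyl member would lie below the other, both barriers taken in electronic energy above the reactant at its lowest located minimum at ωB97M-V/def2-TZVP//B3LYP-D3(BJ)/def2-SVP in the gas phase, came out 5.6 kcal/mol too large. Stated from one member to the other, the barrier in electronic energy above the reactant at its lowest located minimum at ωB97M-V/def2-TZVP//B3LYP-D3(BJ)/def2-SVP in the gas phase of the propyl member lies 3.6 kcal/mol above that of the difluoromethyl member.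

What do the two transition states look like? You need one convention before you read them: charges are IAO charges and bond orders are Wiberg bond orders in the IAO basis, at B3LYP-D3(BJ)/def2-SVP. Start at O9, the ring neighbour of C3, and its bond O9-C2. The two members are about the same in the O9-C2 distance, the charge on O9 and the charge on C4, all at the transition state. And on the other side of C2? Next comes C2-C4: C2-C4 at the transition state of the difluoromethyl member, 2.01 Å, is shorter than that bond at the transition state of the propyl member, 2.07 Å. How do the two breaking bonds compare within each member? O9-C2 is further along than C2-C4 at the transition state of the difluoromethyl member, and at the transition state of the propyl member, C2-C4 is less advanced than O9-C2. As for the position on the path, the transition state is late in both members. Then look at C2 itself: the charge on C2 at the transition state of the propyl member, 0.27 e, is more negative than that at the transition state of the difluoromethyl member, 0.30 e. Where does the step end? The reaction energy in electronic energy between the separate, relaxed molecules of the two sides at ωB97M-V/def2-TZVP//B3LYP-D3(BJ)/def2-SVP in the gas phase for the propyl member, 14.7 kcal/mol, is higher than that for the difluoromethyl member, 9.9 kcal/mol.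

Does the C2-C4 distance at the transition state go along with the barrier here?

In this pair the lower barrier in electronic energy above the reactant at its lowest located minimum at ωB97M-V/def2-TZVP//B3LYP-D3(BJ)/def2-SVP in the gas phase goes with the shorter C2-C4 distance at the transition state.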